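The forecaster had before it the two drawn structures, the bonds that change, and the method to be used; it had no geometry, no energy and no bond order from the calculation. The starting material is `N#COC/C=C/c1ccncc1`, in labelled form `c1cc(/[CH:2]=[CH:1]/[CH2:9][O:6][C:7]#[N:3])ccn1`, and the product is `[CH2:9]=[CH:1][C@@H:2]([N:3]=[C:7]=[O:6])c1ccncc1`. Read from the drawings alone, the methylene carbon C9 carries the oxygen O6 of a cyanate group, whose carbon C7 is triply bonded to N3. C9 is joined to C1, and C1 is doubly bonded to C2, the carbon that bears the pyridyl ring. In the product N3 is attached to C2, and the vinyl group is made of C1 and C9. O6-C9 breaks and N3-C2 forms. C9-C1 rises to a double bond and C1-C2 drops to a single bond. Within the heteroatom unit, C7-O6 rises to a double bond and C7-N3 drops to a double bond. The atoms C2, C1, C9, O6, C7 and N3 close a ring of six atoms at the transition state.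

From these structures the forecaster reasoned toward four quantities. It reasoned that the isocyanate should be the more stable isomer, so that the step should release much energy. On that ground the forecaster expected a transition state lying early on the path, closer in look to the reactant than to the product. The breaking bond to oxygen should then be only moderately stretched, and the forming bond to nitrogen should still be long. The forecaster thought that the pyridyl ring would act in two directions. Conjugation with the double bond would be given up as that bond shifts, which the forecaster expected to add to the barrier. The same ring was expected to spread out the partial positive character arising in the allyl part, since the forecaster assumed that the leaving end would run in front of the forming end. The forecaster judged the pyridyl ring a weaker support in this than a phenyl ring would be. It reasoned also that the cyanate unit could stay close to linear throughout.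

The geometry comes first. The optimised saddle point carries a single imaginary frequency of 252i cm-1, and it has N3-C2 measuring 2.47 Å at the transition state; at the far end of the reaction the same contact is found as N3-C2 measuring 1.45 Å at the product end of the path. For this forming bond, the blind forecast of 2.15 Å for N3-C2 at the transition state is 0.32 Å shorter than the calculated value. The bond to oxygen starts with O6-C9 measuring 1.47 Å at the reactant end of the path, and the saddle point shows O6-C9 measuring 2.08 Å at the transition state. The forecast of 1.95 Å for O6-C9 is 0.13 Å shorter than the calculated value and counts as a hit.

The energy is the next question, and a convention is needed for it: the level is ωB97M-V/def2-TZVP//B3LYP-D3(BJ)/def2-SVP in the gas phase and the energies are given in electronic energy, unless something else is named; a barrier is counted from the reactant at its lowest located minimum. The climb from the cyanate to the six-membered saddle point comes out as a barrier of 19.0 kcal/mol in electronic energy above the reactant at its lowest located minimum at ωB97M-V/def2-TZVP//B3LYP-D3(BJ)/def2-SVP in the gas phase. On this quantity, the blind forecast of 24.0 kcal/mol for the barrier in electronic energy above the reactant at its lowest located minimum at ωB97M-V/def2-TZVP//B3LYP-D3(BJ)/def2-SVP in the gas phase lies 5.0 kcal/mol over the calculated value. The isomerisation as a whole has a reaction energy in electronic energy between the separate, relaxed molecules of the two sides at ωB97M-V/def2-TZVP//B3LYP-D3(BJ)/def2-SVP in the gas phase that comes to -24.2 kcal/mol.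

What remains is where on the path the saddle point stands, and that is a matter of bond orders; charges are IAO charges and bond orders are Wiberg bond orders in the IAO basis, at B3LYP-D3(BJ)/def2-SVP. In the calculation, O6-C9 has covered 64% of the way to its product bond order at the transition state, while N3-C2 has covered 17% of the way to its product bond order. On average the two forming and breaking bonds stand at 40% of their change in bond order. As to the position of the saddle point, the blind forecast that the transition state would be early does not hold: this is a central transition state.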